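`N#C[c:3]1[cH:2][cH:8]o[cH:9]1.C=C[CH:4]=[O:1]`

Let us draw the ring of reacting atoms on the board before anything else. At the saddle point six atoms make it up: O1, C4, C9, C3, C2, C8, and back to O1. Four of them come from the furan `N#C[c:3]1[cH:2][cH:8]o[cH:9]1`, which carries its cyano group on C3. The other two are the carbonyl carbon and oxygen of `C=C[CH:4]=[O:1]`, whose vinyl group hangs on C4 and stays out of the ring. The arrangement in the calculation is the endo one.

Now we walk round the ring. C9-C4 forms, and C8-O1 forms. C3-C2 rises to a double bond. C4-O1 drops to a single bond, C9-C3 drops to a single bond, and C2-C8 drops to a single bond as well. What we end up with is the bicyclic `C=C[C@@H:4]1[O:1][C@@H:8]2[CH:2]=[C:3](C#N)[C@H:9]1O2`, in which the furan oxygen bridges C8 and C9.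

That is the step as the drawings give it. Here are the questions we write beside it. How high is the saddle point above the two molecules? And if we say "the barrier", which number do we mean, given that one and the same geometry can be handed to several levels of theory and several media?

We fix a convention for the board: barriers are counted from the separated molecules; unless something else is named they are given in electronic energy, in the gas phase, at ωB97M-V/def2-TZVP//B3LYP-D3(BJ)/def2-SVP. In that convention the climb comes out as a 27.9 kcal/mol barrier in electronic energy above the separated molecules at ωB97M-V/def2-TZVP//B3LYP-D3(BJ)/def2-SVP in the gas phase.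

Next we leave every atom where it is and change only the level. Side by side, keeping the structures of the saddle point and of the minima on both sides as B3LYP-D3(BJ)/def2-SVP gave them, the barrier in electronic energy above the separated molecules in the gas phase is 26.5 kcal/mol at B3LYP-D3(BJ)/def2-SVP, 25.5 kcal/mol at M06-2X/6-31G(d), 22.4 kcal/mol at PBE0-D3(BJ)/def2-SVP, 24.4 kcal/mol at PBE0-D3(BJ)/def2-TZVP and 27.9 kcal/mol at ωB97M-V/def2-TZVP. We can also read each one against the level that made the geometries. For one of them, going from B3LYP-D3(BJ)/def2-SVP to M06-2X/6-31G(d)//B3LYP-D3(BJ)/def2-SVP, in electronic energy in the gas phase, moves the barrier, counted from the separated molecules, by 1.0 kcal/mol, which counts as about the same. With another functional in the same basis, going from B3LYP-D3(BJ)/def2-SVP to PBE0-D3(BJ)/def2-SVP//B3LYP-D3(BJ)/def2-SVP, in electronic energy in the gas phase, lowers the barrier, counted from the separated molecules, by 4.1 kcal/mol. With that functional again, going from B3LYP-D3(BJ)/def2-SVP to PBE0-D3(BJ)/def2-TZVP//B3LYP-D3(BJ)/def2-SVP, in electronic energy in the gas phase, lowers the barrier, counted from the separated molecules, by 2.1 kcal/mol.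

What remains is the medium, still with the same structures. For acetonitrile in one continuum model, going from the gas phase to a conductor-like polarizable continuum model of acetonitrile at B3LYP-D3(BJ)/def2-SVP, in electronic energy, raises the barrier, counted from the separated molecules, by 1.6 kcal/mol. In the other model of acetonitrile, going from the gas phase to the SMD (solvation model based on density) continuum model of acetonitrile at B3LYP-D3(BJ)/def2-SVP, in electronic energy, moves the barrier, counted from the separated molecules, by 0.6 kcal/mol, which counts as about the same. Turning to toluene, going from the gas phase to a conductor-like polarizable continuum model of toluene at B3LYP-D3(BJ)/def2-SVP, in electronic energy, moves the barrier, counted from the separated molecules, by 0.8 kcal/mol, which counts as about the same. And finally, going from the gas phase to the SMD (solvation model based on density) continuum model of toluene at B3LYP-D3(BJ)/def2-SVP, in electronic energy, moves the barrier, counted from the separated molecules, by 0.7 kcal/mol, which counts as about the same.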